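Start with what sits on or next to the reacting atoms in the drawing: `[CH3:6][OH:1].Fc1cc(F)cc([C:7](C(F)F)=[O:4])c1>>[CH2:6]=[O:1].Fc1cc(F)cc([C@@H:7](C(F)F)[OH:4])c1`. The left side holds two molecules, methanol, `[CH3:6][OH:1]`, and a ketone, `[O:4]=[C:7](c1cc(F)cc(F)c1)C(F)F`. In methanol, C6 carries H6 and two further hydrogens, with O1 as its remaining neighbour, and O1 carries H1. No carbon group sits on C6. In the ketone, C7 is doubly bonded to O4 and has two carbon neighbours. One is the carbon of a difluoromethyl group, which holds two fluorines and one hydrogen and stands directly next to C7. The other is a carbon of a benzene ring that has a fluorine at each of its two meta positions, counted from the point where C7 is attached. O4 is bonded to C7 alone. The right side holds formaldehyde, `C=O`, and a secondary alcohol, `O[C@@H](c1cc(F)cc(F)c1)C(F)F`. The step drawn here, read from left to right, is an uncatalysed transfer of two hydrogens from an alcohol to a carbonyl group.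

Now the account, atom by atom. H6 leaves carbon C6 and goes to carbon C7, and H1 leaves oxygen O1 and goes to oxygen O4. The H6-C6 bond breaks and the H6-C7 bond forms. The O1-H1 bond breaks and the H1-O4 bond forms. That makes two bonds formed and two broken, one of each at carbon and one of each at oxygen. Two further bonds change their order. The C6-O1 bond rises to a double bond, and the C7-O4 bond drops to a single bond. As drawn, the carbon-oxygen double bond has passed from the ketone to the former methanol. In the alcohol, C7 carries four different groups: the former H6, the oxygen O4 with the former H1 on it, the difluoromethyl group and the fluorinated ring. The product is drawn with one configuration at C7. C6 ends up with its two remaining hydrogens and O1. The difluoromethyl group and the ring appear unchanged on both sides. How far have the four forming and breaking bonds come at the saddle point of this step, and where does that stand among steps of its kind?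

At B3LYP-D3(BJ)/def2-SVP in the gas phase: electronic energies, counted from the complex of the two partners; a bond's progress is the share made of its change in Wiberg bond order between the path's two ends. The step has a barrier of 32.0 kcal/mol and a reaction energy of +3.4 kcal/mol. The saddle point in numbers: H6-C7 1.34 Å (bond order 0.45), H1-O4 1.18 Å (bond order 0.45), H6-C6 1.34 Å (bond order 0.46) and O1-H1 1.20 Å (bond order 0.42). The 93 steps of its class, computed alike, have a median of 51% for how far the four forming and breaking bonds have come at the saddle point, and eight of ten lie between 48% and 53%; here it is 52% on the mean: this step lies at the upper edge of that span, within a point of its end. Cut in two at their median reaction energy, +5.8 kcal/mol, these steps part so: the less uphill half has its saddle points at a median of 50%, the other half at 52%: in this class the bonds have come less far at the saddle points of the less uphill steps; this step is of the less uphill half. Its class beside two others computed alike, in the order of their median reaction energies; each gives that median and the median of how far the bonds have come at the saddle points: an addition of a singlet carbene to an alkyne (a cyclopropene forms), 112 steps: -65.7 kcal/mol, 25%; a loss of carbon dioxide from a beta-lactone ([2+2] cycloreversion to an alkene), 170 steps: -14.9 kcal/mol, 59%; this step's class, 93 steps: +5.8 kcal/mol, 51%. Eight of ten or more of the steps of this step's class keep within 3 points of its median; allow for as much on a next step of the class; less far the less uphill that next step is.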